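Exam question: for the step `CCOc1cccc([C:7]#[N+:6][S-:9])c1.Cl[C:3]#[CH:5]>>CCOc1cccc(-[c:7]2[n:6][s:9][cH:5][c:3]2Cl)c1`, which bonds must change, and how high is the barrier between the two partners?

Start with `CCOc1cccc([C:7]#[N+:6][S-:9])c1`. C7 carries a benzene ring, and that ring bears an ethoxy group meta to C7. C7 is joined to N6 by a triple bond as drawn. N6 carries a formal positive charge and is joined to S9, which carries a formal negative charge and has no other neighbour. This three-atom chain has two ends, C7 and S9, and those are the atoms that gain new bonds in the product.

The other partner, `[CH:5]#[C:3]Cl`, is a two-carbon alkyne. C3 carries chlorine, C5 carries hydrogen, and C3-C5 is a triple bond as drawn.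

Now the product, `CCOc1cccc(-[c:7]2[n:6][s:9][cH:5][c:3]2Cl)c1`. It holds a five-membered ring of three carbons, one nitrogen and one sulfur, and the substituted benzene ring hangs on one of those carbons. Reading round the new ring from the aryl-bearing carbon gives C7, N6, S9, C5 and C3, and C3 closes back onto C7. So C7-C3 forms and S9-C5 forms: two new bonds, both between the partners. The drawn product pairs C7 with the chlorine-bearing C3, and S9 with the hydrogen-bearing C5. Chlorine thus ends on the ring carbon beside C7, and hydrogen on the ring carbon beside S9. The nitrogen-sulfur bond is present on both sides of the arrow. The formal charges of the chain are absent from the product as drawn. No atom leaves: the product holds every atom of both partners, the ethoxy group and the carbon-chlorine bond included.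

Energies are electronic, at B3LYP-D3(BJ)/def2-SVP; the barrier is counted from the complex of the two partners; each number in a solvent rests on single points at the gas-phase geometries and is set against the gas phase; 0.5 kcal/mol or less counts as about the same. For this addition the calculation finds a barrier of 15.7 kcal/mol in the gas phase. In the conductor-like model acetonitrile raises the barrier by 0.7 kcal/mol and toluene raises it by 0.3 kcal/mol: the second counts as about the same as in the gas phase. In SMD acetonitrile raises the barrier by 0.6 kcal/mol and toluene raises it by 0.5 kcal/mol: the second counts as about the same as in the gas phase. Which of the two continuum models is used, the conductor-like one or SMD, moves the barrier by no more than 0.5 kcal/mol for either solvent. Charges are IAO charges. The labelled atoms are C7, N6 and S9 of the three-atom chain and C3 and C5 of the alkyne; at them C7-C3 and S9-C5 form, while C7-N6 and C3-C5 pass from triple bonds to ring bonds. The labelled atoms bear about as much charge, whatever its sign, at the transition state as at the reactant end of the path. Take 100 steps computed alike whose labelled atoms bear about as much charge, signs aside, at the transition state: acetonitrile in the conductor-like model lowers the barrier in 46 of them, leaves it about the same in 36 and raises it in 18; this step is among the 18 with the higher barrier; in SMD acetonitrile raises this step's barrier.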